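Start with what sits on the reacting atoms in `[BH3-:9][NH3+:1].C[C:6](c1ccoc1)=[O:8]>>[BH2:9][NH2:1].C[C@H:6](c1ccoc1)[OH:8]`. As drawn, from left to right, this step is a transfer of two hydrogens from an amine borane to a carbonyl group. The amine borane `[BH3-:9][NH3+:1]` has one bond between N1 and B9 and carries only hydrogens beyond that, three on each atom. It is drawn with a formal positive charge on N1 and a formal negative charge on B9. Among those hydrogens, H1 sits on N1 and H9 sits on B9, and these are the two that change partners. The carbonyl partner is the ketone `C[C:6](=[O:8])c1ccoc1`. Its carbonyl carbon C6 carries a methyl group on one side and a furan ring on the other. The ring is five-membered with one oxygen in it, and it is joined to C6 through a ring carbon one atom away from that ring oxygen. O8 is the carbonyl oxygen, doubly bonded to C6 and bearing no hydrogen. The methyl group and the ring stay as drawn on both sides of the arrow. Two bonds break, H1-N1 and B9-H9, and two form, H9-C6 and H1-O8, so the hydrogen on boron ends up on carbon and the one on nitrogen ends up on oxygen. C6-O8 drops to a single bond. The organic product `C[C@@H:6]([OH:8])c1ccoc1` is a secondary alcohol: C6 now bears a hydrogen, a hydroxyl group, the methyl group and the furan ring, and it is drawn as a stereocentre of one definite hand. The other product, `[BH2:9][NH2:1]`, bears two hydrogens on each of B9 and N1, and its drawing has no formal charges. Gas phase, electronic energies, barriers from the separated molecules; the geometries come from B3LYP-D3(BJ)/def2-SVP. This step's barrier is 3.7 kcal/mol at B3LYP-D3(BJ)/def2-SVP and 9.1 kcal/mol at ωB97M-V/def2-TZVP: it moves by +5.4 kcal/mol. Eight of ten of the 34 steps of its class computed alike show a move between +5.1 kcal/mol and +6.3 kcal/mol, with a median of +5.4 kcal/mol: this step lies inside that span. Add the class's median to a barrier at B3LYP-D3(BJ)/def2-SVP: in eight of ten or more of these steps the sum lay within 0.9 kcal/mol of the barrier at ωB97M-V/def2-TZVP; on a next step of the class allow for as much. For this step the sum is 9.1 kcal/mol and the barrier at ωB97M-V/def2-TZVP 9.1 kcal/mol: 0.0 kcal/mol apart, within the allowance.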